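Student: How do I estimate the barrier and the reaction energy when a carbon swaps from one nitrogen of an amidine-like unit to the other?

Here is the problem as it is set. The reaction is `C=[C:1](N)[N:4](O)/[C:7](C)=[N:2]/O>>C=[C:1](N)[N:2](O)/[C:7](C)=[N:4]\O`. How high is the barrier, and what is the reaction energy? For the convention of the answer, the level is B3LYP-D3/TZVP in the gas phase and the energies are given in electronic energy, unless something else is named; a barrier is counted from the reactant as the data set optimised it on its own. The energies are the RGD1 data set's own, at B3LYP-D3/TZVP; the set assigned the saddle point to this reaction with a trained classifier and reports no path followed from it at a DFT level; bond orders and charges are ours, at B3LYP-D3(BJ)/def2-SVP on the data set's geometries.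

Begin with the drawn structures. In the reactant C1 carries a terminal methylene group and an amino group, and it is bonded to N4. N4 bears a hydroxyl group and is singly bonded to C7. C7 carries a methyl group and is doubly bonded to N2, which bears a hydroxyl group of its own. In the product C1 is bonded to N2, and the double bond of C7 is drawn to N4. Two bonds are exchanged between the pictures: C1-N2 forms and N4-C1 breaks. Within the three-atom unit, N4-C7 rises to a double bond and C7-N2 drops to a single bond. The reacting atoms C1, N4, C7 and N2 make a ring of four atoms at the transition state. Each nitrogen keeps its hydroxyl group, so both sides have the same atoms joined in the same manner and differ as drawn in the geometry at the carbon-nitrogen double bond.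

What would one expect for the height of the barrier? The forecaster reasoned that a four-centre shift of a carbon should be costly. It thought that the amino group and the methylene group on C1 could take up positive character there, and that the nitrogen unit could accept negative charge. The forecaster judged that these helpers would soften the cost, and that the barrier should stay below that of simple homolysis. For this case the calculation gives a 51.3 kcal/mol barrier in electronic energy at B3LYP-D3/TZVP in the gas phase (above the reactant as the data set optimised it on its own). On the height, the blind forecast of 38.0 kcal/mol for the barrier in electronic energy at B3LYP-D3/TZVP in the gas phase (above the reactant as the data set optimised it on its own) came out 13.3 kcal/mol too low.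

The next question is the balance between the two sides. The calculation gives a reaction energy of 0.0 kcal/mol in electronic energy at B3LYP-D3/TZVP in the gas phase (between the molecules of the two sides, each as the data set optimised it on its own). For the back reaction it gives a 51.3 kcal/mol reverse barrier in electronic energy at B3LYP-D3/TZVP in the gas phase (above the product as the data set optimised it on its own).

How long are the two partial bonds to C1 at the saddle point? The forecaster reasoned that two sides so close to degenerate should give a transition state close to symmetric. It expected both partial carbon-nitrogen bonds to be long, with the forming one expected to be slightly the longer. The calculated saddle point shows 1.96 Å for C1-N2 and 1.92 Å for N4-C1 at the transition state. For the forming bond, the forecast of 2.08 Å for C1-N2 came out 0.12 Å too long, which counts as a hit. For the breaking bond, the forecast of 2.02 Å for N4-C1 came out 0.10 Å too long, which counts as a hit.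

How much bonding is left in the four-membered ring? A word on terms: by bond order is meant the Wiberg bond order in the IAO basis, by charge the IAO charge, at B3LYP-D3(BJ)/def2-SVP on the data set's geometries. Around C1 the calculation gives a bond order of 0.39 for C1-N2 at the transition state and a bond order of 0.45 for N4-C1. Around C7 it gives a bond order of 1.34 for N4-C7 and a bond order of 1.49 for C7-N2. On how far each bond to C1 has come: C1-N2 stands at 38% of its change in bond order, and N4-C1 stands at 57% of its change in bond order. As for where the saddle point lies, the saddle point is central. The charges the calculation gives there are 0.25 e on C1 at the transition state, -0.16 e on N4 and -0.12 e on N2.

The answer: a barrier of 51.3 kcal/mol in electronic energy at B3LYP-D3/TZVP in the gas phase (above the reactant as the data set optimised it on its own); a reaction energy of 0.0 kcal/mol in electronic energy at B3LYP-D3/TZVP in the gas phase (between the molecules of the two sides, each as the data set optimised it on its own).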